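Let us begin with what the drawings give us. On the left we have the 2-fluorophenyl member, `O=[S@:6]1[CH2:1][CH:4]=[CH:7][C@@H:3](c2ccccc2F)[O:2]1`, and beside it the 3-nitrophenyl member, `O=[N+]([O-])c1cccc([C@H:3]2[CH:7]=[CH:4][CH2:1][S@@:6](=O)[O:2]2)c1`. Each is a six-membered ring that runs S6, C1, C4, C7, C3, O2 and back to S6, with C4 and C7 joined by a double bond and a second oxygen drawn double on S6. C1 is a methylene end on sulfur. C3 carries one hydrogen and the aryl group, and that aryl group is the one change between the two molecules: fluorine at the ortho position of the ring in one, a nitro group at the meta position in the other.

Now we write out the step for the 2-fluorophenyl member: `O=[S@:6]1[CH2:1][CH:4]=[CH:7][C@@H:3](c2ccccc2F)[O:2]1>>O=[S:6]=[O:2].Fc1ccccc1/[CH:3]=[CH:7]\[CH:4]=[CH2:1]`. Two bonds break in this step, C1-S6 and C3-O2. Sulfur dioxide leaves, and the four carbons remain as a diene with the aryl group on its end carbon C3. C4-C7 drops to a single bond, while C1-C4, C7-C3 and S6-O2 rise to double bonds. So the varied group sits directly on an atom that loses a bond.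

What would one expect from these structures alone? The forecaster pictured positive character on C3 during the stretch of C3-O2. An aryl group on C3 should then help or hurt by how it handles that charge. The forecaster reasoned that fluorine would pull on its ring and give some electron density back. It reasoned that the nitro group would simply drain density from C3 and destabilise the polarised transition state. It expected the 2-fluorophenyl member to have the lower barrier, and it guessed a figure for the gap between the two members.

The level is ωB97M-V/def2-TZVP//B3LYP-D3(BJ)/def2-SVP in the gas phase and the energies are given in electronic energy, unless something else is named; a barrier is counted from the reactant at its lowest located minimum. Each member's transition state is the exo one; the endo paths are not compared here. As to the two barriers, the blind forecast that the 2-fluorophenyl member would have the lower barrier does not hold: the barrier in electronic energy above the reactant at its lowest located minimum at ωB97M-V/def2-TZVP//B3LYP-D3(BJ)/def2-SVP in the gas phase for the 2-fluorophenyl member, 28.4 kcal/mol, is higher than that for the 3-nitrophenyl member, 26.8 kcal/mol. The blind forecast of 1.5 kcal/mol for the gap by which the 2-fluorophenyl member would lie below the other, both barriers taken in electronic energy above the reactant at its lowest located minimum at ωB97M-V/def2-TZVP//B3LYP-D3(BJ)/def2-SVP in the gas phase, came out 3.1 kcal/mol too large. From one member to the other, the barrier in electronic energy above the reactant at its lowest located minimum at ωB97M-V/def2-TZVP//B3LYP-D3(BJ)/def2-SVP in the gas phase of the 2-fluorophenyl member lies 1.6 kcal/mol above that of the 3-nitrophenyl member.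

Now we turn to the transition state of each member. The bond to ask about is C3-O2, on the carbon that holds the aryl group. The next is C1-S6, at the other end of the departing unit. How far has each of them come, and how evenly? Bond orders are Wiberg bond orders in the IAO basis, at B3LYP-D3(BJ)/def2-SVP. The two members are about the same in the mean share of their change in bond order that the two breaking bonds have made, the share of its change in bond order that C1-S6 has made, the share of its change in bond order that C3-O2 has made and the synchronicity, all at the transition state. The transition state is central in both members.

Then we look at where the step ends, with the diene and sulfur dioxide apart. The reaction energy in electronic energy between the separate, relaxed molecules of the two sides at ωB97M-V/def2-TZVP//B3LYP-D3(BJ)/def2-SVP in the gas phase for the 3-nitrophenyl member, 7.0 kcal/mol, and that for the 2-fluorophenyl member, 7.4 kcal/mol, are about the same. We end the board with a second pair of barriers: the barrier in electronic energy above the reactant at its lowest located minimum at B3LYP-D3(BJ)/def2-SVP in the gas phase for the 2-fluorophenyl member, 22.4 kcal/mol, is higher than that for the 3-nitrophenyl member, 20.3 kcal/mol.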